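A: The forecaster had the drawn structures, the bonds that change, the level and the medium, and it had no number from the calculation. The reaction as drawn is `[nH]1ccc2c(C(=O)O[c:7]3[cH:5][c:2](c(nc3)C)Cl)cccc21.F[C:8](F)F>>c1c2c(c(cc1)C(=O)O[C:7]1[C@@H:5]([C:8](F)(F)F)[C:2](Cl)C(C)=NC=1)cc[nH]2`.

B: What can be read from that drawing?

A: The change drawn is an attack of a small carbon radical at a carbon of a six-membered aromatic ring.

A: C8 is the carbon of the trifluoromethyl radical, and C5 is the ring carbon that carries hydrogen in `c12c(cccc2C(O[c:7]2[cH:5][c:2](c(C)nc2)Cl)=O)[nH]cc1`. C2 bears the chlorine and C7 bears the ester oxygen, so C5 stands between those two groups. The bond C5-C8 forms. In the product, C5 carries both the trifluoromethyl group and its hydrogen, and the radical centre is drawn at C2.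

B: How did the forecaster reason toward a barrier?

A: The forecaster reasoned that the one cost would be a partial disturbance of the ring, because no bond breaks. It argued that the new bond would offset that cost early.

B: What about the character of the radical?

A: The forecaster judged the radical strongly electrophilic and the ring electron-poor, so polar help at the saddle point should be weaker than for an electron-rich arene. Spin should spread over C2, C7 and the ring nitrogen, and the forecaster thought this would offer some relief.

B: And the neighbours of C5?

A: The forecaster expected some repulsion from the chlorine and the ester oxygen. Weak attraction between radical and substrate should offset part of these penalties. The forecaster concluded that the barrier should be positive and the transition state early, with a long C5-C8 distance.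

B: On to the calculation. What stands behind its energies?

A: Gas-phase electronic energy is meant, counted from the separate molecules. Behind geometries and energies stands a neural network potential named OrbMol v2.

B: How do the two sides compare?

A: The step has a -21.0 kcal/mol reaction energy between the separate, relaxed molecules of the two sides.

B: And the climb?

A: The climb comes out as a barrier of 3.6 kcal/mol. The blind guess of 4.5 kcal/mol for the barrier came out 0.9 kcal/mol too high. The barrier rests on a single initial conformer.

B: What do the ring bonds at C5 look like?

A: The computation finds C5-C2 of length 1.38 Å in the path's first minimum and a C7-C5 distance of 1.38 Å at the path's start. Then come a C5-C2 distance of 1.41 Å in the transition structure and a C7-C5 distance of 1.41 Å in the transition structure. Next stand a C5-C2 distance of 1.50 Å at the product end and a C7-C5 distance of 1.49 Å at the end of the path.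

B: Now the new bond.

A: The product side shows C5-C8 measuring 1.54 Å at the path's end. The optimised saddle point has C5-C8 of length 2.17 Å at the saddle. The guess of 2.32 Å for C5-C8 ended up 0.15 Å too long. The potential was fitted to ωB97M-V/def2-TZVPD. To agree with DFT on similar steps, the energy of the separated reactants was raised by four tenths of a kcal/mol.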